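Look at this step with me, and take your time over it: `C[BH-:7](C)[O+:2]=[C:3](C)c1ccc(Cl)cc1>>C[B:7](C)[O:2][C@H:3](C)c1ccc(Cl)cc1`. What strikes you at first sight? The forecaster reasoned that a negatively charged boron would give up its hydrogen as a hydride to the electrophilic carbon C3.

The step drawn here, read from left to right, is a hydride shift from boron to carbon in the Lewis adduct of a borane and a carbonyl compound.

Now read the drawing the way you would at your desk. On the left, B7 carries two methyl groups and H7, and it is also bound to O2. B7 bears a formal negative charge and O2 a formal positive one. O2 is double-bonded to C3, and C3 carries a methyl group and a para-chlorophenyl ring. On the right, the former H7 sits on C3, and B7 and O2 are both neutral. So H7-C3 forms, B7-H7 breaks, and C3-O2 drops to a single bond.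

What would you say about the barrier from that alone? The forecaster argued that a strong carbon-hydrogen bond would replace a weaker boron-hydrogen bond. It reasoned that the formal charges would be neutralized as well. To the forecaster, the hydrogen would already lie close to C3 in a well aligned arrangement. It thought that the methyl group and the ring would stabilize the positive charge at C3 and raise the barrier somewhat. It also thought that the chlorine would temper that effect. The forecaster guessed a figure for the barrier from this driving force and this alignment. And the shape of the saddle point? A step with so large a driving force should have an early transition state. The forecaster expected B7-H7 to be only modestly stretched from its normal length and H7-C3 to be still long.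

Now we turn to the calculation. How are its energies counted? Barriers are counted from the reactant at its lowest located minimum; unless something else is named they are given in electronic energy, in the gas phase, at B3LYP-D3(BJ)/def2-TZVP//B3LYP-D3(BJ)/def2-SVP.

Take the whole step first: the calculation gives a -37.3 kcal/mol reaction energy in electronic energy between the separate, relaxed molecules of the two sides at B3LYP-D3(BJ)/def2-TZVP//B3LYP-D3(BJ)/def2-SVP in the gas phase.

Does the surrounding medium touch the climb? Going from the gas phase to the SMD (solvation model based on density) continuum model of toluene at B3LYP-D3(BJ)/def2-SVP, in electronic energy, raises the barrier, counted from the reactant at its lowest located minimum, by 1.6 kcal/mol. Likewise, going from the gas phase to the SMD (solvation model based on density) continuum model of acetonitrile at B3LYP-D3(BJ)/def2-SVP, in electronic energy, raises the barrier, counted from the reactant at its lowest located minimum, by 2.9 kcal/mol.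

So how high is the barrier itself? With the saddle point and the minima on both sides kept as optimised at B3LYP-D3(BJ)/def2-SVP, the barrier in electronic energy above the reactant at its lowest located minimum in the gas phase comes to 13.0 kcal/mol at B3LYP-D3(BJ)/def2-SVP, 14.6 kcal/mol at B3LYP/6-31G(d), 12.7 kcal/mol at B3LYP-D3(BJ)/6-31G(d), 11.4 kcal/mol at M06-2X/6-311+G(d,p) and 12.7 kcal/mol at B3LYP-D3(BJ)/def2-TZVP. The blind forecast of 12.0 kcal/mol for the barrier in electronic energy above the reactant at its lowest located minimum at B3LYP-D3(BJ)/def2-TZVP//B3LYP-D3(BJ)/def2-SVP in the gas phase was 0.7 kcal/mol too low, which counts as a hit.

Next, the geometry, and you should begin with the bond that breaks. The optimised reactant has B7-H7 at 1.23 Å at the reactant end of the path. The saddle point has B7-H7 at 1.27 Å at the transition state. The forecast of 1.38 Å for B7-H7 was 0.11 Å too long.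

What about the new bond? In the finished product you find H7-C3 at 1.10 Å at the product end of the path. The saddle point of the calculation shows H7-C3 at 1.92 Å at the transition state. The forecast of 1.45 Å for H7-C3 was 0.47 Å too short.

You need one convention for what remains: the charges are IAO charges and the bond orders are of Wiberg's kind, in the IAO basis, at B3LYP-D3(BJ)/def2-SVP.

With that in hand, look again at the saddle point, which has H7-C3 with a bond order of 0.11 at the transition state and B7-H7 with a bond order of 0.77. Around O2, the same structure has C3-O2 with a bond order of 1.36 and B7-O2 with a bond order of 0.53.

How far have the two drawn bonds come, then? H7-C3 stands at 11% of its change in bond order, and B7-H7 stands at 17% of its change in bond order. The two forming and breaking bonds have made 14% of their change in bond order on average. As for the path as a whole, the path runs in one stage. The blind forecast that the transition state would be early holds: this is an early transition state.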